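`[Pd+:5](<-[OH:4][B-:1]1(OCCO1)[c:6]1ccc(F)cc1)([c:2]1cc(ccc1O)[C@@H]1Nc2c(-c3c4c([nH]cc41)ncc3)cccc2)<-[P:3](C)(c1ccccc1)C`

I begin with the two aryl groups. One sits on palladium through C2, and the other, a fluorophenyl ring, sits on boron through C6: `[Pd+:5](<-[OH:4][B-:1]1(OCCO1)[c:6]1ccc(F)cc1)([c:2]1cc(ccc1O)[C@@H]1Nc2c(-c3c4c([nH]cc41)ncc3)cccc2)<-[P:3](C)(c1ccccc1)C>>[Pd:5]([c:2]1cc([C@H]2c3c4c(nccc4-c4c(N2)cccc4)[nH]c3)ccc1O)(<-[P:3](c1ccccc1)(C)C)(<-[OH:4][B:1]1OCCO1)[c:6]1ccc(cc1)F`. The ring at C2 carries a hydroxyl group on the neighbouring carbon. It also carries a stereogenic carbon that belongs to a seven-membered ring. That ring holds an amine nitrogen and is fused to a benzene ring and to a pyrrole ring, and the pyrrole ring is fused in turn to a pyridine ring. This whole framework stays on Pd5 throughout the step. Pd5 also holds O4, and O4 holds B1. The phosphine is dimethylphenylphosphine, bound through P3. B1 carries O4, C6 and the two oxygens of a five-membered ring closed by a pair of carbons. The fluorophenyl group is the traveller. What happens here is a transmetalation from boron to palladium. The bond Pd5-C6 is completed, and C6-B1 is lost. A neural network potential named OrbMol v2 provided both energies and geometries.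

The drawing leaves me with questions. Is C6 already in contact with palladium? How far does C6 travel toward Pd5? How much of C6-B1 is gone at the saddle point? What sits opposite what around Pd5? What does the climb cost, and where does the end lie against the start?

Only this step of the coupling was computed, starting from the bound boronate. I take the moving carbon first. C6 already touches Pd5 at the start, though the drawing shows no bond between the two. Pd5-C6 goes from 2.36 Å through 2.13 Å at the saddle to 2.05 Å. C6-B1 goes from 1.65 Å at the start to 2.06 Å at the transition state. The angle Pd5-C6-B1 is 79° at the start and 74° at the transition state. Next I look at boron itself. The sum of the three oxygen-boron-oxygen angles at B1 goes from 328° at the start to 346° at the saddle and to 360° at the end. The potential imitates ωB97M-V with def2-TZVPD. Then I turn to the geometry on the metal. Around Pd5, C6 faces P3 and O4 faces C2 at the saddle. Pd5-O4 is 2.17 Å at the start and 2.19 Å in the transition structure. Pd5-P3 is 2.22 Å at the start, 2.29 Å at the saddle and 2.35 Å at the end. Pd5-C2 is 1.98 Å at all three points.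

Last come the energies. Values are gas-phase electronic energy, counted from the first minimum. I read a climb of 10.3 kcal/mol to the saddle point. The barrier rests on a single starting conformer. The end lies 1.9 kcal/mol above the start. I note 8.4 kcal/mol for the reverse step.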